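Groups at the reacting atoms, read straight off the drawing: `C[N-:6][N+:4]#[C:3]C(F)(F)F.C[C:7]#[CH:9]>>C[n:6]1[n:4][c:3](C(F)(F)F)[c:7](C)[cH:9]1`. On the left, N6 carries a methyl group and the formal minus charge, N4 carries the formal plus charge and has no substituent of its own, and C3 carries a trifluoromethyl group, so three fluorines sit on the carbon right next to C3. On the alkyne partner, C7 carries a methyl group and C9 carries a hydrogen, the terminal one.

The step drawn here, read from left to right, is a 1,3-dipolar cycloaddition of a nitrile imine to an alkyne.

Now the molecules, one at a time, for my own later reading. The nitrile imine `C[N-:6][N+:4]#[C:3]C(F)(F)F` is a chain of three reacting atoms, N6, N4 and C3, with C3-N4 drawn as a triple bond. The alkyne `C[C:7]#[CH:9]` is propyne, with C7-C9 drawn as a triple bond. The product `C[c:7]1[cH:9][n:6](C)[n:4][c:3]1C(F)(F)F` is a pyrazole: walking round its ring gives N6, N4, C3, C7, C9 and back to N6.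

Two bonds form. C3-C7 is a new bond between the carbon with the trifluoromethyl group and the carbon with the methyl group. N6-C9 is a new bond between the nitrogen with the methyl group and the terminal carbon of the alkyne. No bond breaks: every atom of both partners ends up in the product. C3-N4 and C7-C9 are drawn triple on the left and are ring bonds on the right. The formal charges on N6 and N4 are gone in the drawn product.

Every group stays on the atom it started on. So the trifluoromethyl group and the carbon-bound methyl group end up on neighbouring ring carbons, C3 and C7, while the other methyl group stays on N6, next to C9 and its hydrogen. N4 ends up with no substituent.

At the saddle point the reacting atoms N6, N4, C3, C7 and C9 form a ring of five atoms. How far have C3-C7 and N6-C9 come at that point, and where does this step stand among its like?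

Counted from the complex of the two partners, the energies are electronic, at B3LYP-D3(BJ)/def2-SVP in the gas phase; how far a bond has come is measured by the share made of its change in Wiberg bond order from end to end of the path. This step's barrier is 10.6 kcal/mol and its reaction energy -109.5 kcal/mol. The saddle point has C3-C7 at 2.34 Å (bond order 0.22) and N6-C9 at 2.44 Å (bond order 0.19). 16%: so far, on the mean, the two forming bonds have come at the saddle point; over 149 steps of the class, computed alike, the median is 15%, and the middle eight tenths run from 13% to 17%: this step lies at the upper edge of that span, within a point of its end. Up to a reaction energy of -107.9 kcal/mol, their median, these steps make up the more downhill half, with saddle points at a median of 14%; the other half at 16%: 2 points apart, the more downhill half the less far along, but step by step the tie is weak (a correlation of +0.44 between reaction energy and progress; under +0.50): in this class the two halves do not part clearly; this step is of the more downhill half. Three classes computed alike, in the order of their median reaction energies, each with that median and with the median of how far the bonds have come at its saddle points: this step's class, 149 steps: -107.9 kcal/mol, 15%; a transfer of two hydrogens from formic acid to a carbonyl group, drawn as one step, 66 steps: -17.7 kcal/mol, 42%; a loss of carbon dioxide from a 1,3,4-oxathiazol-2-one to a nitrile sulfide, 44 steps: +8.6 kcal/mol, 62%. In this step's class the bonds have come within 2 points of the class's median in eight of ten or more of the steps: so much to allow for on a next step of the class.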